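`[BH3-:6][NH3+:4].FC(F)[C:7](C1CC1)=[O:8]`

Look at the two partners as drawn, and start with what sits on the reacting atoms. C7 is a carbonyl carbon: it carries a difluoromethyl group and a cyclopropyl ring, and it is double-bonded to O8. Neither C7 nor O8 bears a hydrogen on the left. In the other partner, B6 and N4 are bonded to each other, each with three hydrogens; H6 is one of those on B6, H4 one of those on N4. The formal charges sit on that pair, minus on boron and plus on nitrogen. Here is the step as drawn: `[BH3-:6][NH3+:4].FC(F)[C:7](C1CC1)=[O:8]>>[BH2:6][NH2:4].FC(F)[C@H:7](C1CC1)[OH:8]`

As drawn, from left to right, this step is a transfer of two hydrogens from an amine borane to a carbonyl group.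

Which hydrogen goes where? The former H6 stands on C7 on the right, the former H4 on O8. So two bonds form, H6-C7 and H4-O8, and two break, B6-H6 and H4-N4. C7-O8 drops to a single bond. On the right, B6 and N4 keep two hydrogens each. The right-hand side holds `O[C@H](C(F)F)C1CC1` and `BN`.

That gives you these bonds to follow along the path. From here on, by bond order is meant the Wiberg bond order in the IAO basis. As for the energies, barriers are counted from the complex of the two partners; unless something else is named they are given in electronic energy, in the gas phase, at B3LYP-D3(BJ)/def2-SVP.

Where does the transition state lie? The transition state comes at 42% of the stretch of the path in which the bonds change. Now keep your eye on H6 and H4, the two atoms that change partners. 42% into the stretch of the path in which the bonds change, the electronic energy at B3LYP-D3(BJ)/def2-SVP in the gas phase stands at 8.1 kcal/mol above the complex of the two partners; H4-O8 is 1.41 Å long (bond order 0.26), H6-C7 is 1.40 Å long (0.40), H4-N4 is 1.13 Å long (0.63), B6-H6 is 1.36 Å long (0.52). The climb to that point comes out as a barrier in electronic energy above the complex of the two partners at B3LYP-D3(BJ)/def2-SVP in the gas phase that comes to 8.1 kcal/mol. Beside it stands a barrier in electronic energy above the complex of the two partners at ωB97M-V/def2-TZVP//B3LYP-D3(BJ)/def2-SVP in the gas phase that comes to 11.4 kcal/mol.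

How far have the forming and breaking bonds come at the transition state? The four forming and breaking bonds have made 36% of their change in bond order at the transition state, on average: by that measure (under 40% early, over 60% late) it is early; where it lies on the way, in per cent of the stretch, is another measure. Which of the two breaking bonds, B6-H6 or H4-N4, has come further there? At the transition state, H4-N4 is less advanced than B6-H6. Do the two bonds at H4, H4-O8 and H4-N4, change one after the other or side by side? Along the path H4-O8 and H4-N4 change together. Along the path the bonds change in one stage.

Now go on along the path and look again at H6 and H4. 74% into the stretch of the path in which the bonds change, the electronic energy at B3LYP-D3(BJ)/def2-SVP in the gas phase stands at 6.9 kcal/mol below the complex of the two partners; H4-O8 is 0.99 Å long (bond order 0.74), H6-C7 is 1.12 Å long (0.79), H4-N4 is 1.72 Å long (0.13), B6-H6 is 1.67 Å long (0.13). At 74% of that stretch the path is not yet at its end: the energy there lies 12.1 kcal/mol above the minimum at the product end of the path. The step comes with a reaction energy in electronic energy between the minima at the two ends of the path at B3LYP-D3(BJ)/def2-SVP in the gas phase that comes to -19.0 kcal/mol.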